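How high is the barrier of the step on our board? Let us write it out in full, with labels on the atoms that take part: `CC1=CC[C@H]2[C@@H]1CC=C(C)[C@@H](CC[C@@H:6]1[C@]3(C)CC[C@H](OC(=O)c4ccc(C)cc4)C(C)(C)O[C@H]3CC[C@@:5]1(C)[O:1][C:9](C)=[O:4])C2(C)C>>C[C:9]([OH:4])=[O:1].CC1=CC[C@H]2[C@@H]1CC=C(C)[C@@H](CC[C:6]1=[C:5](C)CC[C@@H]3OC(C)(C)[C@@H](OC(=O)c4ccc(C)cc4)CC[C@]31C)C2(C)C`

As drawn, the step is a loss of acetic acid from an acetate.

We take the left-hand side slowly. C5 is a ring carbon with four bonds to non-hydrogen atoms: a methyl group, a ring methylene, its neighbour C6, and the oxygen O1. That oxygen belongs to the acetate, whose central carbon C9 also carries the carbonyl oxygen O4 and a methyl group. C6 sits in the same ring as C5. It carries H6, a two-carbon chain out to the second ring system, and a link to a ring carbon that bears a methyl group of its own. The methyl group on C5 has hydrogens too, but the one that moves in the drawn step is H6 on C6.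

Now we compare the two sides of the arrow. O1-C5 breaks, C6-H6 breaks, and O4-H6 forms. Note which oxygen receives the hydrogen: O4, the one that has no bond to C5 in the reactant. C9-O4 drops to a single bond, C9-O1 becomes double, and C5 and C6 share a double bond in the product.

That leaves us with questions for the saddle point. How far apart are O1 and C5 there? How much of C6-H6 remains, and how close has H6 come to O4? How far have the bonds around C9 changed, and how far has C5-C6?

We need a yardstick for the last of these: GFN2-xTB yielded the Wiberg bond orders.

For the two breaking bonds we have O1-C5 at 1.47 Å in the path's first minimum and C6-H6 measuring 1.09 Å at the start of the path. The saddle point shows O4-H6 of length 1.54 Å and O1-C5 at 2.30 Å and C6-H6 at 1.23 Å. Its three reacting bonds carry a bond order of 0.21 for O4-H6, a bond order of 0.16 for O1-C5 and a bond order of 0.55 for C6-H6. The two bonds at C9 and the ring bond show a bond order of 1.42 for C9-O4, a bond order of 1.51 for C9-O1 and a bond order of 1.31 for C5-C6.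

What does this structure cost? Now the energy: barriers count from the reactant-side minimum, as gas-phase electronic energy. OrbMol v2 (a neural network potential) provided energies and geometries. The potential mimics ωB97M-V with def2-TZVPD. A small network taught on like steps at the potential's target DFT level corrected each electronic energy. The step on our board comes out with a barrier of 47.9 kcal/mol. The barrier comes from a single initial conformer.

And where does the step stop? For the right-hand side of the board, we find an energy of reaction of 9.5 kcal/mol, between the minima at either end, where the products lie together as one complex. Zero-point energy is missing from the electronic energies, and a hydrogen moves in this step.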